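`N#Cc1cccc(-c2ccc(-[c:4]3[n:9][s:2][c:6](=O)[o:8]3)cc2)c1`

You are looking for two bonds that have to break, C4-O8 and S2-C6, in this reaction as drawn: `N#Cc1cccc(-c2ccc(-[c:4]3[n:9][s:2][c:6](=O)[o:8]3)cc2)c1>>N#Cc1cccc(-c2ccc([C:4]#[N+:9][S-:2])cc2)c1.O=[C:6]=[O:8]`. As drawn, from left to right, this step is a loss of carbon dioxide from a 1,3,4-oxathiazol-2-one to a nitrile sulfide.

What does the reactant look like? Its five-membered ring runs C4, N9, S2, C6, O8 and back to C4, and the molecule carries no formal charge. What sits on each of these atoms? C4 is bonded to N9 and O8 inside the ring, and outside it to a benzene ring. That benzene ring bears a second benzene ring at its para position, and the second ring has a cyano group meta to the link between the two. N9 and S2 carry no substituent: N9 joins C4 to S2, and S2 joins N9 to C6. C6 has a carbonyl oxygen outside the ring, and O8 bridges C6 and C4.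

Now cut C4-O8 and S2-C6. What comes away? C6 leaves with both of its oxygens, and an open chain of C4, N9 and S2 remains on the aryl group. So one molecule gives two, and no new bond joins atoms that were apart in the reactant.

What is new in the products? In `N#Cc1cccc(-c2ccc([C:4]#[N+:9][S-:2])cc2)c1`, C4-N9 is drawn as a triple bond, N9 bears a formal positive charge and S2 a formal negative charge. In `O=[C:6]=[O:8]`, C6-O8 is drawn as a double bond, and C6 bears a double bond to each of its two oxygens. The nitrogen-sulfur bond, the cyano group and both benzene rings stay as drawn in the reactant.

Both barriers are electronic energies in the gas phase, counted from the reactant at its lowest located minimum, on geometries from B3LYP-D3(BJ)/def2-SVP. At B3LYP/def2-SVP this step's barrier is 34.3 kcal/mol, at B3LYP-D3(BJ)/def2-SVP 34.1 kcal/mol: a move by -0.2 kcal/mol. In its class, 97 steps computed alike, the same change comes to -0.2 kcal/mol in the median and to between -0.4 kcal/mol and -0.1 kcal/mol in eight of ten: this step lies inside that span. A small median move, -0.2 kcal/mol: on a next step of this class computed alike allow for 0.2 kcal/mol around the barrier at B3LYP/def2-SVP with the median added: so near the sum came to the barrier at B3LYP-D3(BJ)/def2-SVP in eight of ten or more of these steps. For this step the sum is 34.1 kcal/mol and the barrier at B3LYP-D3(BJ)/def2-SVP 34.1 kcal/mol: 0.0 kcal/mol apart, within the allowance. On the same geometries the more reliable ωB97M-V/def2-TZVP gives this step a barrier of 41.9 kcal/mol.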